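The bonds to be made and broken stand in the reaction `[CH3:6][OH:5].c1ccc(/[N:9]=[CH:4]/c2ccncc2)cc1>>[CH2:6]=[O:5].c1ccc([NH:9][CH2:4]c2ccncc2)cc1`: H6-C4 and H5-N9 form, H6-C6 and O5-H5 break. The step drawn here, read from left to right, is an uncatalysed transfer of two hydrogens from an alcohol to an imine. The alcohol carbon C6 hands H6 to the imine carbon C4, and the oxygen O5 hands H5 to the imine nitrogen N9. C6-O5 rises to a double bond and C4-N9 drops to a single bond. On the right stand `C=O` and the secondary amine `c1ccc([NH:9][CH2:4]c2ccncc2)cc1`, in which N9 keeps its phenyl ring and C4 keeps its pyridine ring.

How high is the saddle point between these two sides? Which kind of energy measures that height, and from which starting point is it counted? One saddle point answers to several numbers, each correct for its own convention. The convention of this text comes before any figure: energies are given in electronic energy at ωB97M-V/def2-TZVP//B3LYP-D3(BJ)/def2-SVP in the gas phase, unless something else is named, and a barrier is counted from the separated molecules. On that footing the saddle point carries a 30.5 kcal/mol barrier in electronic energy above the separated molecules at ωB97M-V/def2-TZVP//B3LYP-D3(BJ)/def2-SVP in the gas phase.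

What do the nuclear motions add to the bare electronic energy? Zero-point energy is the next kind, and the calculation places the saddle point at a 28.9 kcal/mol barrier in electronic energy with zero-point energy above the separated molecules at ωB97M-V/def2-TZVP//B3LYP-D3(BJ)/def2-SVP in the gas phase. Enthalpy comes after it, with a 27.9 kcal/mol barrier in enthalpy above the separated molecules at ωB97M-V/def2-TZVP//B3LYP-D3(BJ)/def2-SVP in the gas phase. Free energy is the next kind, and the harmonic treatment gives a 40.7 kcal/mol barrier in free energy (harmonic, 1 atm) above the separated molecules at ωB97M-V/def2-TZVP//B3LYP-D3(BJ)/def2-SVP in the gas phase. Going from electronic energy to free energy (harmonic, 1 atm) at B3LYP-D3(BJ)/def2-SVP in the gas phase raises the barrier, counted from the separated molecules, by 10.2 kcal/mol. The treatment of low modes after Grimme gives each vibration an entropy between that of a harmonic oscillator and that of a free rotor, closer to the rotor the softer the vibration, and it keeps zero-point energy and enthalpy harmonic. With that treatment the saddle point carries a 41.3 kcal/mol barrier in free energy (low modes after Grimme, 1 atm) above the separated molecules at ωB97M-V/def2-TZVP//B3LYP-D3(BJ)/def2-SVP in the gas phase. The standard state is the last choice among the kinds of energy. The harmonic count on the molar standard state comes to a 38.8 kcal/mol barrier in free energy (harmonic, 1 M) above the separated molecules at ωB97M-V/def2-TZVP//B3LYP-D3(BJ)/def2-SVP in the gas phase. The same standard state with the Grimme treatment comes to a 39.4 kcal/mol barrier in free energy (low modes after Grimme, 1 M) above the separated molecules at ωB97M-V/def2-TZVP//B3LYP-D3(BJ)/def2-SVP in the gas phase.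

All of these figures share one zero, the separated molecules. What happens to the count once the two partners have met? The complex that they form is a starting point of its own. Counted from it, the saddle point carries a 38.2 kcal/mol barrier in electronic energy above the complex of the two partners at ωB97M-V/def2-TZVP//B3LYP-D3(BJ)/def2-SVP in the gas phase. The enthalpy count from the same complex gives a 33.6 kcal/mol barrier in enthalpy above the complex of the two partners at ωB97M-V/def2-TZVP//B3LYP-D3(BJ)/def2-SVP in the gas phase. In free energy the calculation arrives at a 36.1 kcal/mol barrier in free energy (harmonic, 1 atm) above the complex of the two partners at ωB97M-V/def2-TZVP//B3LYP-D3(BJ)/def2-SVP in the gas phase. The Grimme treatment on the molar standard state gives a 35.9 kcal/mol barrier in free energy (low modes after Grimme, 1 M) above the complex of the two partners at ωB97M-V/def2-TZVP//B3LYP-D3(BJ)/def2-SVP in the gas phase. How far apart do the two zeros lie? Counted from the complex of the two partners the barrier in electronic energy at B3LYP-D3(BJ)/def2-SVP in the gas phase is 14.0 kcal/mol higher than counted from the separated molecules. One caution: in a basis of this size each partner borrows the other's basis functions once the two are close, which lowers the complex and the transition state by a few kcal/mol against the separated molecules (basis-set superposition).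

Where does the step lead? The step has a 0.6 kcal/mol reaction energy in electronic energy between the minima at the two ends of the path at ωB97M-V/def2-TZVP//B3LYP-D3(BJ)/def2-SVP in the gas phase. The same path has a 3.8 kcal/mol reaction energy in electronic energy between the minima at the two ends of the path at B3LYP-D3(BJ)/def2-SVP in the gas phase.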